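In `C[c:5]1[n:9][c:4](N)[c:6](N)[n:2]1N>>C[C:5]1=[N:9][C:4]1(N)/[C:6](N)=[N:2]/N`, C4-C5 has to form and N2-C5 has to break. Its class: steps of two public data sets, computed anew, in which bonds between the same elements form, break and change their order in the same pattern.

What is the starting molecule? It is the imidazole `C[c:5]1[n:9][c:4](N)[c:6](N)[n:2]1N`, a ring of five atoms that runs C5, N9, C4, C6, N2 and closes back on C5.

What does each ring atom carry? C5 stands between the two ring nitrogens, N9 and N2, and bears a methyl group. C4 and C6 are neighbours, and each bears an amino group. N2 bears an amino group as well, through a nitrogen-nitrogen bond. N9 bears nothing beyond its two ring neighbours, C5 and C4.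

Where do the two changes fall in this ring? C4 and C5 are separated by N9, and C4-C5 forms across that nitrogen. N2 and C5 are direct neighbours, and the ring opens where N2-C5 breaks. The methyl group and all three amino groups stay on the atoms that bear them in the reactant.

What happens to the remaining bonds of the ring? Three bonds change their order, and each atom pair stays linked. C6-C4 drops to a single bond. C4-N9 drops to a single bond. N2-C6 rises to a double bond.

What is new in the product? `C[C:5]1=[N:9][C:4]1(N)/[C:6](N)=[N:2]/N` is an azirine, with a three-membered ring of C4, C5 and N9 in which C5 is doubly bound to N9. C4 now bears its amino group and C6, which stands outside the new ring. C6 carries an amino group and the open end of the old ring, N2 with its own amino group.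

Both barriers are electronic energies in the gas phase, counted from the minimum at the reactant end of the path, on geometries from B3LYP-D3(BJ)/def2-SVP. 87.8 kcal/mol at M06-2X/def2-TZVP, 86.7 kcal/mol at ωB97M-V/def2-TZVP: this step's barrier moves by -1.1 kcal/mol between the two. The 52 steps of its class computed alike show -1.0 kcal/mol in the median for that change, eight of ten between -1.5 kcal/mol and -0.6 kcal/mol: this step lies inside that span. What to allow for on a next step of this class computed alike: 0.5 kcal/mol around the barrier at M06-2X/def2-TZVP with the class's median added, as in eight of ten or more of these steps. For this step the sum is 86.8 kcal/mol and the barrier at ωB97M-V/def2-TZVP 86.7 kcal/mol: 0.1 kcal/mol apart, within the allowance; taken as it is, the barrier at M06-2X/def2-TZVP misses that at ωB97M-V/def2-TZVP by 1.1 kcal/mol; this step is itself among the 52 steps counted.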